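Bonds to make in `N#Cc1cccc([C:4]#[N+:5][O-:1])c1.C[C:3]#[C:7]C=O>>C[c:3]1[c:4](-c2cccc(C#N)c2)[n:5][o:1][c:7]1C=O`: C4-C3 and O1-C7, two of them, and none has to break. As drawn, from left to right, this step is a 1,3-dipolar cycloaddition of a nitrile oxide to an alkyne. Partner A is `N#Cc1cccc([C:4]#[N+:5][O-:1])c1`, which bears O1, C4 and N5, and partner B is `C[C:3]#[C:7]C=O`, which bears C3 and C7. On partner A, C4 carries a benzene ring with a cyano group in the meta position, and N5 sits between C4 and O1. On partner B, C3 carries the methyl group and C7 the formyl group. The product holds a five-membered ring with methyl, aryl and formyl groups on its three carbons.

Open questions. Do both new bonds grow over one saddle point, or does an intermediate stand on the way? What does each new bond look like at the transition state? How high is the climb, and where does the step end?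

Along the path the bonds change in one stage. In the optimised structure the reacting atoms form a ring of five atoms, with lengths of 2.16 Å for C4-C3 and 2.36 Å for O1-C7 at the transition state. For scale, the finished ring has a C4-C3 distance of 1.44 Å at the product end of the path and an O1-C7 distance of 1.35 Å.

How far has each bond come? A note on terms: by bond order is meant the Wiberg bond order in the IAO basis, by charge the IAO charge, at B3LYP-D3(BJ)/def2-SVP. The bond order of C4-C3 at the transition state, 0.30, is larger than that of O1-C7, 0.18. C4-C3 has covered 24% of the way to its product bond order at the transition state, and O1-C7 has covered 16% of the way to its product bond order. Along the path O1-C7 lags behind C4-C3. The calculation assigns a synchronicity of 0.80 at the transition state. The transition state is early. The bonds already inside the partners carry a bond order of 2.06 for C4-N5 at the transition state, a bond order of 2.46 for C3-C7 and a bond order of 1.44 for N5-O1.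

Which way do charges shift on the way up to the saddle point? On partner A, O1 starts with a charge of -0.35 e on O1 at the reactant end of the path and reaches a charge of -0.29 e on O1 at the transition state. On partner B, C3 starts with a charge of 0.04 e on C3 at the reactant end of the path and reaches a charge of -0.03 e on C3 at the transition state.

Now the energies: unless the sentence names something else, read every energy as electronic energy at ωB97M-V/def2-TZVP on geometries from B3LYP-D3(BJ)/def2-SVP in the gas phase and every barrier as measured from the complex of the two partners. The climb comes out as a 21.9 kcal/mol barrier above the complex of the two partners, in electronic energy at ωB97M-V/def2-TZVP//B3LYP-D3(BJ)/def2-SVP in the gas phase.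

What does it cost to bend each partner into shape? The electronic distortion energy of partner B at B3LYP-D3(BJ)/def2-SVP in the gas phase, 8.2 kcal/mol, is smaller than that of partner A, 18.5 kcal/mol. Against that stands an electronic interaction energy of -15.3 kcal/mol between the two distorted partners at the transition state at B3LYP-D3(BJ)/def2-SVP in the gas phase.

And where does the step end? The five-membered ring closes the path with a reaction energy that comes to -77.8 kcal/mol between the minima at the two ends of the path, in electronic energy at ωB97M-V/def2-TZVP//B3LYP-D3(BJ)/def2-SVP in the gas phase.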